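In `COc1cccc[c:7]1[O:3]/[CH:1]=[N:2]/C>>COc1cccc[c:7]1[N:2](C)[CH:1]=[O:3]`, the ring carbon C7 carries O3, and the ring carbon next to it carries a methoxy group. The other ring neighbour of C7 bears a hydrogen, and the methoxy group is the only other substituent on the ring. O3 links the ring to C1, a carbon with one hydrogen on it, and C1 is double-bonded to N2, which bears a methyl group. The starting molecule is a benzene ring with two oxygens on neighbouring carbons: one oxygen ends in a methyl group, and the other leads into the short chain through C1 to N2. C7, O3, C1 and N2 make a line of four atoms, with C7 and N2 at its two ends. The reaction takes one molecule to one molecule of the same formula, and nothing comes in from outside. In this one step, C7-N2 forms and C7-O3 breaks, moving the attachment to the ring from oxygen to nitrogen. O3-C1 rises to a double bond and C1-N2 drops to a single bond. The product is an amide: N2 now bears the ring, and O3 is now a carbonyl oxygen on C1.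

Of this reaction's class 54 reactions are computed by us and summarised on a card (the numbers of one class's reactions, counted together); each is, as drawn, a Chapman rearrangement; they all start from an imidate with an aromatic ring on its oxygen and a carbon group on its nitrogen. The setting: electronic energy, ωB97M-V/def2-TZVP//B3LYP-D3(BJ)/def2-SVP, the gas phase; a barrier is measured from the minimum at the reactant end of the path. The card's barriers: median 44.4 kcal/mol; eight in ten from 39.5 kcal/mol to 46.8 kcal/mol. Tried on its own members, each left out in turn, the median of the others misses the calculated barrier by 2.8 kcal/mol on the mean; 39% of these estimates lie within two kcal/mol. The other members' median gives this reaction 44.3 kcal/mol. Calculated, this reaction's barrier is 46.8 kcal/mol. That lies at the upper edge of the span of the card's middle eight tenths, within 0.1 kcal/mol of that end. By 2.5 kcal/mol the estimate is too low: a miss about as large as the card's mean error, 2.8 kcal/mol. At the saddle point, eight of ten of the card's reactions show C7-N2 at 1.80 Å to 1.93 Å; estimate 1.89 Å, calculation 1.89 Å; eight of ten of the card's reactions show C7-O3 at 1.68 Å to 1.82 Å; estimate 1.78 Å, calculation 1.77 Å.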